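`COC/[N:4]=[CH:3]/[CH:5]=[CH:6]\[O:8][C:9](C)=O>>COC[N:4](/[CH:3]=[CH:5]\[CH:6]=[O:8])[C:9](C)=O`

`C[C:9](=O)[O:8]/[CH:6]=[CH:5]\[CH:3]=[N:4]\c1cccc(Cl)c1>>C[C:9](=O)[N:4](c1cccc(Cl)c1)/[CH:3]=[CH:5]\[CH:6]=[O:8]`

The two reactions drawn here belong to one class: read from left to right, each is a 1,5-shift of an acyl group from oxygen to nitrogen.

Both reactions share one reacting skeleton: a chain of five atoms, N4, C3, C5, C6 and O8, with an acetyl group on O8 whose carbonyl carbon is C9. Each reactant is an imine, with N4 double-bonded to C3. A single bond joins C3 to C5, and C5 is double-bonded to C6, which carries the oxygen of an enol acetate. In each reaction N4-C9 forms and O8-C9 breaks, so the acetyl group passes from one end of the chain to the other. Along the chain, N4-C3 drops to a single bond, C3-C5 rises to a double bond, C5-C6 drops to a single bond, and C6-O8 rises to a double bond.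

The one group that differs is the substituent on N4, an atom that gains a bond in the reaction, so the change stands directly on a reacting atom. In the methoxymethyl member, N4 is bonded to a methylene carbon that carries a methoxy oxygen. In the 3-chlorophenyl member, N4 is bonded to a carbon of a benzene ring, with chlorine at the meta position to that carbon. In each product N4 is an amide nitrogen, bonded to C9, to C3 and to the varied group, and C6 is an aldehyde carbon with O8 as its carbonyl oxygen.

No lower barrier is named where the two lie within 1.0 kcal/mol; one set of geometries, from B3LYP-D3(BJ)/def2-SVP, serves both kinds of energy, and the harmonic frequencies come from there too; the two barriers have the same kind of zero: the reactant at its lowest located minimum; all barriers here come from one level, B3LYP-D3(BJ)/def2-SVP, in the gas phase; 298.15 K and 1 atm, ideal gas, are the conditions of the free energies. In electronic energy one finds a barrier of 11.8 kcal/mol for the methoxymethyl member and of 13.4 kcal/mol for the 3-chlorophenyl member, a gap of 1.6 kcal/mol with the methoxymethyl member as the lower. In free energy, the methoxymethyl member has a barrier of 13.9 kcal/mol and the 3-chlorophenyl member one of 15.6 kcal/mol; the methoxymethyl member's is the lower by 1.7 kcal/mol. From electronic energy to free energy the methoxymethyl member's barrier moves by +2.1 kcal/mol and the 3-chlorophenyl member's by +2.2 kcal/mol: the gap (the 3-chlorophenyl member's barrier less the methoxymethyl member's) goes from +1.6 kcal/mol to +1.7 kcal/mol and so moves by 0.1 kcal/mol. With 171 pairs of 150 reactions of this class counted, a gap moves by 0.4 kcal/mol in the median where a barrier moves by 2.2 kcal/mol (sizes alone), and by 1.0 kcal/mol or less in eight pairs of ten; of the 103 pairs whose gap is called in electronic energy, the order in free energy is the same in 92, the reverse in none and too close to call in 11; the count takes in this pair too. Should a further pair of this class come up, the gap in free energy is estimated as the gap in electronic energy, plus or minus 1.0 kcal/mol in eight cases of ten; the barriers themselves move at least twice as far: 2.2 kcal/mol in the median against 0.4 kcal/mol; these numbers are on the change of the kind of energy alone, not on how true the harmonic treatment is. With 0.1 kcal/mol, the move of this pair's gap lies within the allowance of 1.0 kcal/mol; the pair's order holds: the methoxymethyl member has the lower barrier in electronic energy and in free energy.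

How often such an estimate holds was counted on some computed cases of the class; for further cases it may hold less often.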